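The forecaster could see the structures of the two molecules, the bonds that change, the level and the medium; it could see no number of the calculation. It had neither a length nor an energy to go on, and nothing that would say where on the path the saddle point would lie.

What is drawn? The reaction as drawn is `CC(C)(C)[C:1]#[N+:9][N-:3]C.OC[C:5]#[CH:8]>>CC(C)(C)[c:1]1[n:9][n:3](C)[cH:8][c:5]1CO`. As drawn, from left to right, this step is a 1,3-dipolar cycloaddition of a nitrile imine to an alkyne. Partner A is `C[N-:3][N+:9]#[C:1]C(C)(C)C`, which bears C1, N3 and N9, and partner B is `[CH:8]#[C:5]CO`, which bears C5 and C8.

Which atom carries what? In partner A a chain runs from C1 through N9 to N3, with a formal positive charge on N9 and a formal negative charge on N3. C1 bears a tert-butyl group and N3 bears a methyl group. In partner B a triple bond joins C5 and C8; C5 carries a hydroxymethyl group and C8 carries a hydrogen. Two bonds form, C1-C5 and N3-C8, so a ring of five atoms closes: C1, N9, N3, C8 and C5. The tert-butyl group and the hydroxymethyl group then stand on neighbouring ring atoms.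

What would one expect from the structures alone? The forecaster reasoned that these neighbouring groups would hamper the approach of C1 to C5. It expected C1-C5 to stay the longer of the two forming bonds at the transition state, with N3-C8 somewhat shorter. The forecaster pictured partner A as a nucleophilic dipole with its carbon end as the reactive terminus. It thought the terminal carbon C8 the more accessible and more electrophilic end of the alkyne. It reasoned that the carbon end of the dipole was directed at the internal carbon C5 and that the orbital matching would be poorer for it. The forecaster concluded that this mismatch would push the barrier up. It expected a strongly exergonic step pushed up in this way to pass through a central transition state.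

How long are the forming bonds at the saddle point? The optimised structure has C1-C5 measuring 2.44 Å at the transition state. The forecast of 2.32 Å for C1-C5 turned out 0.12 Å too short, which counts as a hit. On the nitrogen side, the same structure has N3-C8 measuring 2.31 Å. The forecast of 2.20 Å for N3-C8 turned out 0.11 Å too short, which counts as a hit. Once closed, the ring has C1-C5 measuring 1.43 Å at the product end of the path and N3-C8 measuring 1.36 Å.

How far have the new bonds come at the saddle point? The bond orders are of Wiberg's kind, in the IAO basis and the charges are IAO charges, at B3LYP-D3(BJ)/def2-SVP. The two forming bonds carry a C1-C5 bond order of 0.20 at the transition state and an N3-C8 bond order of 0.22. Inside the partners stand an N9-N3 bond order of 1.46, a C1-N9 bond order of 2.10 and a C5-C8 bond order of 2.62. C1-C5 has covered 15% of the way to its product bond order, and N3-C8 has covered 17% of the way to its product bond order. The two forming bonds have made 16% of their change in bond order on average. The blind forecast that the transition state would be central does not hold: this is an early transition state.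

Now the energies. Unless the sentence names something else, read every energy as free energy (low modes after Grimme, 1 M) at ωB97M-V/def2-TZVP on geometries from B3LYP-D3(BJ)/def2-SVP in the gas phase and every barrier as measured from the complex of the two partners. What does it cost to bend the partners into this shape, and what comes back from their contact? The electronic distortion energy of partner B at B3LYP-D3(BJ)/def2-SVP in the gas phase, 6.1 kcal/mol, is smaller than that of partner A, 8.8 kcal/mol. Against that stands an electronic interaction energy of -12.3 kcal/mol between the two distorted partners at the transition state at B3LYP-D3(BJ)/def2-SVP in the gas phase.

And what does the whole step release? The calculation gives a -99.8 kcal/mol reaction energy at ωB97M-V/def2-TZVP//B3LYP-D3(BJ)/def2-SVP in the gas phase, in free energy (low modes after Grimme, 1 M), between the minima at the two ends of the path.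

How high is the barrier that the step must pass? With the saddle point and the minima on both sides kept as optimised at B3LYP-D3(BJ)/def2-SVP, the barrier in free energy (low modes after Grimme, 1 M) above the complex of the two partners in the gas phase comes to 10.2 kcal/mol at B3LYP-D3(BJ)/def2-SVP, 13.6 kcal/mol at M06-2X/def2-TZVP, 12.2 kcal/mol at ωB97X-D/def2-SVP, 13.4 kcal/mol at ωB97X-D/def2-TZVP and 12.2 kcal/mol at ωB97M-V/def2-TZVP. The blind forecast of 23.0 kcal/mol for the barrier in free energy (low modes after Grimme, 1 M) above the complex of the two partners at ωB97M-V/def2-TZVP//B3LYP-D3(BJ)/def2-SVP in the gas phase turned out 10.8 kcal/mol too high.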